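`COC[C:2]1=[C:3](C(F)(F)F)[C@@H:8]2CC[C@H:6]1[C:9]2=[O:7]>>COC[C:2]1=[CH:6]CC[CH:8]=[C:3]1C(F)(F)F.[C-:9]#[O+:7]`

`CCC[C:2]1=[C:3](C(F)(F)F)[C@H:8]2CC[C@@H:6]1[C:9]2=[O:7]>>CCC[C:2]1=[CH:6]CC[CH:8]=[C:3]1C(F)(F)F.[C-:9]#[O+:7]`

The pair shown is made of two reactions of a single class: each time, from left to right as drawn, a cheletropic loss of carbon monoxide from a cyclic ketone to a diene.

Same in both the methoxymethyl member and the propyl member: a trifluoromethyl group on C3, and a two-carbon methylene link between C6 and C8. Left-hand side, each member: one bicyclic molecule. C9 is the carbonyl carbon, double-bonded to O7, and it is a one-atom bridge between C6 and C8. The ring double bond is C3-C2.

Right-hand side, each member: two molecules. One is a diene with a single six-membered carbon ring. The other is carbon monoxide, made of C9 and O7 and drawn with a formal minus on C9 and a formal plus on O7.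

Bonds, once for both members: C8-C9 and C6-C9 break, and C9 has no bond to the ring on the right-hand side. C3-C2 drops to a single bond. C8-C3 rises to a double bond, and so does C2-C6. C9-O7 rises to a triple bond.

The one changed group is on C2: methoxymethyl in the methoxymethyl member, propyl in the propyl member. It is bonded to C2 on both sides, and C2 is itself an atom whose bonds change. On the right-hand side, C2 is an inner carbon of the diene, between C3 and C6. Each group reaches C2 through a methylene carbon. The next chain position holds an oxygen in methoxymethyl and a methylene carbon in propyl.

Only the medium changes; the reaction energies stay electronic and at B3LYP-D3(BJ)/def2-SVP; reactants and products keep their gas-phase structures, and the solvent model is applied to these in a single-point calculation; a reaction energy is, for both members, the difference between the separate, relaxed molecules of the two sides, left-hand side subtracted from right-hand side; lower means more negative or less positive, and a lower member is named only where the two differ by more than 1.0 kcal/mol.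

In the gas phase the methoxymethyl member shows a reaction energy of 11.5 kcal/mol, the propyl member one of 12.3 kcal/mol: too close to call, the difference being 0.8 kcal/mol.

In a conductor-like polarizable continuum model of acetonitrile, 13.3 kcal/mol is computed as the reaction energy of the methoxymethyl member, 14.4 kcal/mol as that of the propyl member: the methoxymethyl member is lower in reaction energy by 1.1 kcal/mol.

On paper, the propyl member's reaction forwards and the methoxymethyl member's backwards add up to an exchange, whose energy is the propyl member's reaction energy less the methoxymethyl member's.

Between the gas phase and the conductor-like model of acetonitrile the shifts in reaction energy are +1.8 kcal/mol for the methoxymethyl member, +2.1 kcal/mol for the propyl member; the difference between the two changes by 0.3 kcal/mol, from +0.8 kcal/mol to +1.1 kcal/mol.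

In this class, where 320 pairs of 264 reactions are counted, 0.4 kcal/mol is the median size of a difference's change, 2.3 kcal/mol that of a reaction energy's shift; in eight pairs out of ten the change is 0.9 kcal/mol or less; for the 192 pairs that can be ranked in the gas phase, the ranking in the conductor-like model of acetonitrile is the same in 175, reversed in none and too close to call in 17; the pairs counted for the class include this pair.

Looking ahead to the next pair of this class, estimate the difference in the conductor-like model of acetonitrile by the one in the gas phase; eight times out of ten the two lie within 0.9 kcal/mol; the lower member stays the lower in 175 of 192 pairs that can be ranked; a difference changes by 0.4 kcal/mol in the median, a reaction energy on its own shifts by 2.3 kcal/mol: at least twice as much; the 0.9 kcal/mol reflects how the differences scatter, not how accurate the continuum model is.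

This pair: a change of 0.3 kcal/mol in the difference, within the 0.9 kcal/mol that covers eight pairs in ten; in the gas phase no lower member can be named, while in the conductor-like model of acetonitrile the methoxymethyl member lies lower.

How often such an estimate holds was counted on some computed cases of the class; for further cases it may hold less often.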